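Here is the step we take apart today: `C[Si:2]Cl.C[SiH:7](C)C>>C[Si@@H:2](Cl)[Si:7](C)(C)C`. The forecaster's first thought on seeing these structures was that the electron pair of Si7-H7 would flow into an empty p orbital on Si2. It reasoned that a lone pair on Si2 would swing toward Si7 in the same motion. As drawn, from left to right, this step is an insertion of a silylene into the Si-H bond of a hydrosilane. The silylene in this step bears a hetero atom on its silicon. Partner A is `C[Si:2]Cl`, which bears Si2, and partner B is `C[SiH:7](C)C`, which bears H7 and Si7. Read the drawing with me. Si2 carries a methyl group and a chlorine, and Si7 carries three methyl groups and H7. Si2-Si7 forms, Si2-H7 forms, and Si7-H7 breaks.

What would you guess from that alone? The forecaster reasoned that the chlorine on Si2 would feed lone-pair density into that empty orbital. It expected this to steady partner A at rest and to make the attack harder. The methyl groups should push electron density into the Si7-H7 bond, and the forecaster thought that they would partly compensate. A barrier above the complex should therefore remain, and the forecaster guessed a figure for it.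

And where would the transition state lie? The forecaster reasoned that long, weak, polarizable silicon-hydrogen bonds would give way easily, and it expected an early transition state. At that point H7 should have moved a short way from Si7. Si7-H7 should be stretched only slightly, and the two silicon atoms should still stand well apart.

Now turn to the calculation. What kind of path do you get? The path has a single stage. Take the bond between the two silicon atoms next. The calculation places an Si2-Si7 distance of 2.43 Å at the transition state, and the forecast of 2.85 Å for Si2-Si7 is 0.42 Å longer than the calculated value. The path ends with an Si2-Si7 distance of 2.35 Å at the product end of the path.

What about the bond that breaks? Start from an Si7-H7 distance of 1.55 Å at the reactant end of the path. The optimised structure has an Si7-H7 distance of 1.79 Å at the transition state. The forecast of 1.65 Å for Si7-H7 is 0.14 Å shorter than the calculated value. Look also at the new bond to H7, where you find an Si2-H7 distance of 1.65 Å and then an Si2-H7 distance of 1.50 Å at the product end of the path.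

Lengths alone leave a question open, so let us turn to the electrons. For this part, bond orders are Wiberg bond orders in the IAO basis and charges are IAO charges, at B3LYP-D3(BJ)/def2-SVP. The bond order of Si2-Si7 at the transition state, 0.60, and that of Si2-H7, 0.62, are about the same, and beside them stands an Si7-H7 bond order of 0.31 at the transition state. How far has each bond come? Si2-Si7 stands at 60% of its change in bond order, and Si2-H7 stands at 56% of its change in bond order. Si7-H7 stands at 53% of its change in bond order. The three forming and breaking bonds have made 56% of their change in bond order on average, and the structure has a synchronicity of 0.97 at the transition state. The blind forecast that the transition state would be early does not hold: the transition state is central. Si2-H7 and Si7-H7 are about equally far along at the transition state.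

Where does the charge go? Partner A has taken up 0.17 e of charge at the transition state, and partner B has given up 0.17 e of charge at the transition state. On Si2 you go from a charge of 0.44 e on Si2 at the reactant end of the path to a charge of 0.39 e on Si2 at the transition state.

That leaves the energies, and you need their footing before any of them. Here it is: what follows is free energy (low modes after Grimme, 1 atm) at PBE0-D3(BJ)/def2-SVP on geometries from B3LYP-D3(BJ)/def2-SVP in the gas phase wherever nothing else is named, with each barrier counted from the complex of the two partners. What does it cost to bring the two partners into shape? The electronic distortion energy of partner B at B3LYP-D3(BJ)/def2-SVP in the gas phase, 24.9 kcal/mol, is larger than that of partner A, 1.7 kcal/mol. Opposite those costs stands an electronic interaction energy of -25.4 kcal/mol between the two distorted partners at the transition state at B3LYP-D3(BJ)/def2-SVP in the gas phase. For the step as a whole, the calculation arrives at a reaction energy in free energy (low modes after Grimme, 1 atm) between the minima at the two ends of the path at PBE0-D3(BJ)/def2-SVP//B3LYP-D3(BJ)/def2-SVP in the gas phase that comes to -36.5 kcal/mol.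

And how high is the climb? The computed answer is a barrier of 8.7 kcal/mol in free energy (low modes after Grimme, 1 atm) above the complex of the two partners at PBE0-D3(BJ)/def2-SVP//B3LYP-D3(BJ)/def2-SVP in the gas phase. The blind forecast of 9.0 kcal/mol for the barrier in free energy (low modes after Grimme, 1 atm) above the complex of the two partners at PBE0-D3(BJ)/def2-SVP//B3LYP-D3(BJ)/def2-SVP in the gas phase lies 0.3 kcal/mol over the calculated value and counts as a hit.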